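`O=[N+]([O-])c1cccc([S@@:3]([CH2:4][CH:9]=[CH2:2])=[O:1])c1`

Notes to self: C2-O1 has to be made and C4-S3 has to be broken in `O=[N+]([O-])c1cccc([S@@:3]([CH2:4][CH:9]=[CH2:2])=[O:1])c1>>O=[N+]([O-])c1cccc([S:3][O:1][CH2:2][CH:9]=[CH2:4])c1`. The step drawn here, read from left to right, is a [2,3]-sigmatropic rearrangement of an allylic sulfoxide or selenoxide (the Mislow-Evans type).

The reactant is an aryl allyl sulfoxide. S3 is the sulfoxide sulfur, and as drawn it is a stereocentre: it carries O1, the methylene carbon C4 of the allyl chain, the aromatic ring and a lone pair. O1 is bonded to S3 alone, through the double bond S3-O1. The allyl chain runs C4, C9, C2: C4 has two hydrogens, C9 has one, and C2 is the terminal methylene carbon of the double bond C2-C9. The aromatic ring is a benzene ring of six carbons, with the nitro group meta to S3. The nitro group holds the only formal charges in the drawing, a plus on nitrogen and a minus on one oxygen. That ring and the nitro group carry no reaction labels, and they stand unchanged on both sides of the arrow. No bond to hydrogen changes either.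

One bond forms and one breaks. C2-O1 forms, joining oxygen to the other end of the allyl chain, and C4-S3 breaks. Three bonds change order as drawn: S3-O1 drops to a single bond, C2-C9 drops to a single bond, and C9-C4 rises to a double bond. At the saddle point the reacting atoms S3, O1, C2, C9 and C4 form a ring of five atoms.

The product is an allyl sulfenate ester. S3 now bears just the aromatic ring and O1, so the drawing has no stereocentre left, and C4 is now the terminal methylene carbon of the alkene.

Counted from the reactant at its lowest located minimum; in this class one molecule passes through the saddle point; all at B3LYP-D3(BJ)/def2-SVP in the gas phase, the geometries and harmonic frequencies too. The energy that vibrations keep at absolute zero, the zero-point energy, differs between starting point and saddle point: that difference is added. In electronic energy 11.2 kcal/mol, with zero-point energy 10.6 kcal/mol: this reaction's correction comes to -0.6 kcal/mol. Four in five of 114 counted reactions of the class show a correction from -1.0 kcal/mol to -0.5 kcal/mol, median -0.7 kcal/mol. A margin of 0.3 kcal/mol around the electronic barrier less 0.7 kcal/mol took in at least four in five of these reactions: keep it for a further reaction. Here: 10.5 kcal/mol with the median correction, 10.6 kcal/mol by the calculation: 0.1 kcal/mol apart, inside the margin. With the geometries unchanged, a better level, ωB97M-V/def2-TZVP, gives this step an electronic barrier of 23.5 kcal/mol.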